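Let us start with what the two paths share. Both begin from the same pair of molecules, and we write them side by side on the board: `CC(C)(C)[C:7]#[N+:9][CH2-:4]` and `CO[C:3]#[CH:2]`. In the left one we read a chain of three atoms. C7 carries the tert-butyl group and is triply bonded to N9, N9 bears the formal plus charge, and C4 is a methylene end with the formal minus charge. In the right one, C3 carries the methoxy group, C2 carries a hydrogen, and a triple bond joins them. Both paths take the two ends of the chain, C7 and C4, and attach them to the two carbons of that triple bond. Two bonds form on each path, each of them between carbons. Each product holds a five-membered ring. In both products the drawing has a double bond between C2 and C3 and a double bond between C7 and N9, and the tert-butyl and methoxy groups stay on C7 and C3.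

The fork lies in the pairing. One path is drawn as `CC(C)(C)[C:7]#[N+:9][CH2-:4].CO[C:3]#[CH:2]>>CO[C:3]1=[CH:2][C:7](C(C)(C)C)=[N:9][CH2:4]1`. This is the substituted carbon at unsubstituted carbon path: C7-C2 forms and C4-C3 forms. In its product, `CO[C:3]1=[CH:2][C:7](C(C)(C)C)=[N:9][CH2:4]1`, C2 stands between the two carbons with substituents. The other path is drawn as `CC(C)(C)[C:7]#[N+:9][CH2-:4].CO[C:3]#[CH:2]>>CO[C:3]1=[CH:2][CH2:4][N:9]=[C:7]1C(C)(C)C`. This is the substituted carbon at substituted carbon path: C7-C3 forms and C4-C2 forms. In its product, `COC1=CCN=C1C(C)(C)C`, the tert-butyl carbon and the methoxy carbon are direct neighbours in the ring.

That leaves us some open questions. How far has each new bond come at each transition state? How high is each barrier, and what is the gap between them? And how do the two products compare in reaction energy?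

Progress along a bond needs a measure, and by bond order is meant the Wiberg bond order in the IAO basis, at B3LYP-D3(BJ)/def2-SVP. We begin with the substituted carbon at unsubstituted carbon path. C7-C2 has made 14% of its change in bond order at the transition state of the substituted carbon at unsubstituted carbon path, and C4-C3 has made 19% of its change in bond order. How are those two bonds placed against each other? At the transition state of the substituted carbon at unsubstituted carbon path, C4-C3 and C7-C2 are about equally far along.

Now the substituted carbon at substituted carbon path, with the same eye on its two new bonds. C7-C3 has made 20% of its change in bond order at the transition state of the substituted carbon at substituted carbon path, and C4-C2 has made 15% of its change in bond order. And where do the saddle points stand along their paths? The transition state is early in both paths.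

Now we need heights, and one convention for all of them: unless the sentence names something else, read every energy as electronic energy at ωB97M-V/def2-TZVP on geometries from B3LYP-D3(BJ)/def2-SVP in the gas phase and every barrier as measured from the separated molecules. How high does each saddle point stand? From the substituted carbon at unsubstituted carbon path to the substituted carbon at substituted carbon path the barrier in electronic energy above the separated molecules at ωB97M-V/def2-TZVP//B3LYP-D3(BJ)/def2-SVP in the gas phase goes down by 2.0 kcal/mol, from 7.5 kcal/mol to 5.5 kcal/mol. With these two barriers on the board, the substituted carbon at substituted carbon path is favoured over the substituted carbon at unsubstituted carbon path, of the paths computed.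

How do the two transition states compare in bond progress? The two paths are about the same in the mean share of their change in bond order that the two forming bonds have made and the synchronicity, all at the transition state. The drawings on the board differ in one thing, which carbon meets which. The methoxy carbon C3 meets the methylene end C4 on one path and the tert-butyl carbon C7 on the other, and C2 takes the remaining partner each time.

Now the two products. The reaction energy in electronic energy between the separate, relaxed molecules of the two sides at ωB97M-V/def2-TZVP//B3LYP-D3(BJ)/def2-SVP in the gas phase on the substituted carbon at unsubstituted carbon path, -108.5 kcal/mol, is lower than that on the substituted carbon at substituted carbon path, -106.7 kcal/mol.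

Last, we set a second pair of barriers beside the gap we already have: the barrier in electronic energy above the separated molecules at B3LYP-D3(BJ)/def2-SVP in the gas phase on the substituted carbon at unsubstituted carbon path, 5.5 kcal/mol, is higher than that on the substituted carbon at substituted carbon path, 2.6 kcal/mol.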